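The forecaster reasoned that this was a cheletropic extrusion of sulfur dioxide, the reverse of a thermal addition of sulfur dioxide to a diene. Take a moment and look at the drawing, because you can read a good deal off it yourself. The reactant `O=[S:4]1(=O)[CH2:3][CH:2]=[CH:7][C@@H:1]1C1CCC1` is a five-membered ring with a sulfur atom carrying two oxygens. C2 and C7 share the double bond of the ring, and the cyclobutyl group stands on C1. What comes out at the other end? You get sulfur dioxide, `O=[S:4]=O`, and the diene `[CH2:3]=[CH:2]/[CH:7]=[CH:1]\C1CCC1`. Two bonds break, C3-S4 and C1-S4. C3-C2 and C7-C1 each rise to a double bond, and C2-C7 drops to a single bond.

What would you make of that cyclobutyl group? The forecaster argued that the two breaking bonds were unequal. It reasoned that C1 was a secondary carbon and C3 a primary one. C1 should carry partial radical or cationic character in the stretching bond better than C3 could. The forecaster concluded that C1-S4 would be stretched further than C3-S4, and that both would be stretched considerably beyond a normal carbon-sulfur length. Where on the path would that put the transition state? The forecaster pictured it in the middle of the path, with sulfur dioxide still clearly bound. And how high would the climb be? The forecaster expected a step that moderate heating could drive, and it reasoned that the substituent on C1 would lower the barrier slightly.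

Try it yourself before you read on: cover the rest of the page and write down a barrier and two lengths. Done? Then turn to the calculation.

Start with the shape of the path: the path runs in one stage, and the transition state carries a single imaginary frequency of 336i cm-1. Now, how high is the climb? Mind the convention here: what follows is free energy (harmonic, 1 M) at PBE0-D3(BJ)/def2-TZVP on geometries from B3LYP-D3(BJ)/def2-SVP in the gas phase wherever nothing else is named, with each barrier counted from the minimum at the reactant end of the path. With the saddle point and the minima on both sides kept as optimised at B3LYP-D3(BJ)/def2-SVP, the barrier in free energy (harmonic, 1 M) above the minimum at the reactant end of the path in the gas phase comes to 20.5 kcal/mol at B3LYP-D3(BJ)/def2-SVP, 32.5 kcal/mol at M06-2X/def2-TZVP, 28.2 kcal/mol at PBE0-D3(BJ)/def2-SVP, 34.9 kcal/mol at ωB97M-V/def2-TZVP and 33.1 kcal/mol at PBE0-D3(BJ)/def2-TZVP. The blind forecast of 33.0 kcal/mol for the barrier in free energy (harmonic, 1 M) above the minimum at the reactant end of the path at PBE0-D3(BJ)/def2-TZVP//B3LYP-D3(BJ)/def2-SVP in the gas phase lies 0.1 kcal/mol under the calculated value and counts as a hit. And the far end of the path? Across the whole step the calculation arrives at a reaction energy in free energy (harmonic, 1 M) between the minima at the two ends of the path at PBE0-D3(BJ)/def2-TZVP//B3LYP-D3(BJ)/def2-SVP in the gas phase that comes to 16.5 kcal/mol. Does a surrounding medium move the barrier? Going from the gas phase to a conductor-like polarizable continuum model of acetonitrile at B3LYP-D3(BJ)/def2-SVP, in electronic energy, raises the barrier, counted from the reactant at its lowest located minimum, by 1.1 kcal/mol. A second medium gives a second case: going from the gas phase to the SMD (solvation model based on density) continuum model of toluene at B3LYP-D3(BJ)/def2-SVP, in electronic energy, moves the barrier, counted from the reactant at its lowest located minimum, by 0.4 kcal/mol, which counts as about the same.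

Now look at the two bonds themselves, one at a time. On the unsubstituted side you find C3-S4 at 1.84 Å at the reactant end of the path, and then C3-S4 at 2.27 Å at the transition state. The forecast of 2.30 Å for C3-S4 is 0.03 Å longer than the calculated value and counts as a hit. Cross the ring to the carbon with the cyclobutyl group, and the optimised structures have C1-S4 at 1.86 Å at the reactant end of the path, and then C1-S4 at 2.43 Å at the transition state. The forecast of 2.45 Å for C1-S4 is 0.02 Å longer than the calculated value and counts as a hit.

Lengths are one measure; how far have the bonds come in electronic terms? A word on terms: by bond order is meant the Wiberg bond order in the IAO basis, by charge the IAO charge, at B3LYP-D3(BJ)/def2-SVP. The two breaking bonds stand at a bond order of 0.37 for C3-S4 at the transition state and a bond order of 0.29 for C1-S4. In the carbon chain you read a bond order of 1.36 for C3-C2, a bond order of 1.36 for C7-C1 and a bond order of 1.51 for C2-C7. What about the sulfur atom? The calculation has S4 with a charge of 1.89 e at the reactant end of the path and S4 with a charge of 1.50 e at the transition state. And the motion over the top? C3-S4 makes up 61% of the stretching of the two breaking bonds in the imaginary mode, and C1-S4 makes up 39% of the stretching of the two breaking bonds in the imaginary mode. Put the bonds on a common scale: C3-S4 has covered 52% of the way to its product bond order at the transition state, and C1-S4 has covered 60% of the way to its product bond order. The two breaking bonds have made 56% of their change in bond order on average, with a synchronicity of 0.93 at the transition state. As for the look of the transition state, the blind forecast that the transition state would be central holds: the transition state is central.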